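`CC(=O)OCC1(C)CC[C:1](=[O+:5][O-:6])[CH2:3]C1`

Bonds to make and break, H3-O6 and H3-C3, on this reaction: `CC(=O)OCC1(C)CC[C:1](=[O+:5][O-:6])[CH2:3]C1>>CC(=O)OC[C@@]1(C)CC[C:1]([O:5][OH:6])=[CH:3]C1`. As drawn, from left to right, this step is a 1,4-shift of a hydrogen from the syn alkyl group of a carbonyl oxide to its end oxygen.

The reactant is a six-membered carbocycle carrying a carbonyl oxide. Ring carbon C1 is double-bonded to O5, which bears the formal plus charge, and O5 is singly bonded to O6, which bears the formal minus charge. C3 is a ring methylene next to C1, and H3 is one of its two hydrogens. The ring carbon across from C1 bears a methyl group and an acetoxymethyl group, and it is joined to C3 through one further methylene. In the product, C3-C1 rises to a double bond and C1-O5 drops to a single bond. That gives a neutral cyclohexene: C1 bears a hydroperoxy group through O5, the former H3 sits on O6, C3 has one hydrogen, and both formal charges are gone.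

Both barriers are electronic energies in the gas phase, counted from the reactant at its lowest located minimum, on geometries from B3LYP-D3(BJ)/def2-SVP. Between M06-2X/def2-TZVP and ωB97M-V/def2-TZVP this step's barrier moves by -0.5 kcal/mol: from 17.2 kcal/mol to 16.7 kcal/mol. Computed alike, 63 steps of its class show a median move of -1.0 kcal/mol; eight of ten moves range from -1.2 kcal/mol to -0.7 kcal/mol: this step lies over the upper end of that span. For a next step computed alike, put the ωB97M-V/def2-TZVP barrier at the M06-2X/def2-TZVP barrier plus the class's median, allowance 0.3 kcal/mol: for eight of ten or more of the counted steps the allowance was enough. By themselves this step's two barriers differ by 0.5 kcal/mol; once the median is added the distance is 0.5 kcal/mol (the sum: 16.2 kcal/mol): outside the allowance. This step is itself among the 63 steps counted.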